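How far can the median of a class stand in for one of its members? The question is put to one hydrogen shift, and the structures come before the numbers.

What does the reactant look like? It is `O=c1[nH]cn[nH]1`, with labels `O=c1[nH][n:8][cH:1][nH]1`. The drawing has a ring of five atoms: two carbons and three nitrogens. One carbon carries an oxygen outside the ring. The other carbon is C1, and it carries the hydrogen H1. C1 is joined to N8 on one side and to a nitrogen with a hydrogen of its own on the other. N8 carries no hydrogen in the reactant.

What does the product look like? It is `O=c1[nH][nH:8][c-:1][nH+]1`. The former H1 now stands on N8. C1 has no hydrogen and is drawn with a negative formal charge, and the ring nitrogen on its other side is drawn with a positive one.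

Which bonds must change to get from one drawing to the other? C1-H1 breaks. N8-H1 forms. C1 and N8 are neighbours in the ring, so the hydrogen moves from one atom to the atom next to it, and the reacting atoms C1, H1 and N8 form a ring of three atoms at the transition state.

How high is the climb for this shift? A convention is needed to begin with: the level is ωB97M-V/def2-TZVP//B3LYP-D3(BJ)/def2-SVP in the gas phase and the energies are given in electronic energy, unless something else is named; a barrier is counted from the minimum at the reactant end of the path. For this reaction the calculation finds a barrier of 66.0 kcal/mol in electronic energy above the minimum at the reactant end of the path at ωB97M-V/def2-TZVP//B3LYP-D3(BJ)/def2-SVP in the gas phase. Between the two drawn ends lies a reaction energy of 31.7 kcal/mol in electronic energy between the minima at the two ends of the path at ωB97M-V/def2-TZVP//B3LYP-D3(BJ)/def2-SVP in the gas phase. As to the place of the saddle point on the path, the transition state is central.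

Now the class. What do the members share?

The members of the class share this much: N8-H1 forms, and C1-H1 breaks, from one reactant molecule, in the data set of Grambow, Pattanaik and Green, computed anew at B3LYP-D3(BJ)/def2-SVP. Nothing else is shared by rule. The numbers of the class are counted over 52 of the reactions of this class from the data set of Grambow, Pattanaik and Green that we have computed anew, drawn by lot, each with a path of our own that joins its two ends.

Where do the barriers of the class lie? The anchor is a median barrier of the class of 75.6 kcal/mol in electronic energy above the minimum at the reactant end of the path. Around it stand a 10th-percentile barrier of the class of 66.1 kcal/mol and a 90th-percentile barrier of the class of 88.1 kcal/mol.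

What does the card say for this hydrogen shift when the shift itself is left out of the count? In the comparison, the class card's estimate of 75.7 kcal/mol for the barrier in electronic energy above the minimum at the reactant end of the path at ωB97M-V/def2-TZVP//B3LYP-D3(BJ)/def2-SVP in the gas phase, made without this reaction, came out 9.7 kcal/mol too high.

How good is such an estimate over the reactions counted? The test by leaving out gives a mean absolute error of 7.1 kcal/mol for the card's own estimate of the barrier in electronic energy (the median of the other members), each member left out in turn. In the same test, for 25% of the members the left-out estimate lies within two kcal/mol of the calculated barrier.

The same question can be put to the geometry. How long is the breaking bond at the saddle points of the class? The spread runs between a 10th-percentile C1-H1 length of 1.35 Å at the transition states of the class and a 90th-percentile C1-H1 length of 1.60 Å.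

What does the card give for the two bonds of this reaction? For the bond that breaks, the class card's estimate of 1.39 Å for C1-H1 at the transition state, made without this reaction, came out 0.06 Å too long. For the bond that forms, the class card's estimate of 1.18 Å for N8-H1 at the transition state, made without this reaction, came out 0.08 Å too short.

And the lengths at this reaction's own saddle point? The optimised structure has 1.26 Å for N8-H1 and 1.33 Å for C1-H1 at the transition state.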